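Can you walk me through what happens when this fluorinated azide meets this cyano compound, step by step along the path?

Gladly. We begin with nothing but the drawing, and we read it slowly: `Fc1c(F)c(F)c([N:2]=[N+:9]=[N-:8])c(F)c1F.CN(C)C(=O)[C:7]#[N:6]>>CN(C)C(=O)[c:7]1[n:2](-c2c(F)c(F)c(F)c(F)c2F)[n:9][n:8][n:6]1`. On the left stands the azide, a chain of three nitrogen atoms hanging on a six-membered carbon ring. That ring carries five fluorine atoms. N2 is the chain atom bonded to the ring, N9 is the middle atom with the formal positive charge, and N8 is the outer atom with the formal negative charge. The partner holds a triple bond between C7 and N6. C7 is bonded on its other side to the carbonyl carbon of the dimethylamide group, and N6 has no further neighbour.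

Now compare the right-hand side of the drawing. Two bonds form, N2-C7 and N8-N6. The new ring is five-membered, with four nitrogen atoms and one carbon atom. N2 keeps the fluorinated ring and C7 keeps the dimethylamide group, which puts these two groups on neighbouring ring atoms. The step drawn here, read from left to right, is a 1,3-dipolar cycloaddition of an organic azide to a cyano group.

The drawing shows the two ends and leaves the path between them open: where the transition state lies, and how high the barrier stands. For those we turn to the calculation, and we need its terms. For the numbers, what follows is electronic energy at B3LYP-D3(BJ)/def2-SVP in the gas phase, with each barrier counted from the complex of the two partners, wherever nothing else is named. Also, bond orders are Wiberg bond orders in the IAO basis and charges are IAO charges. The path has a single stage.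

Now walk along the path from the reactant end. The atoms to watch are N2 and C7, and N8 and N6, the pairs that the new bonds join. Once 1% of the stretch of the path in which the bonds change lies behind, the electronic energy at B3LYP-D3(BJ)/def2-SVP in the gas phase has come to 16.8 kcal/mol above the complex of the two partners; N2-C7 measures 2.35 Å (bond order 0.08), N8-N6 measures 2.53 Å (0.05).

Where does the transition state lie? The transition state is reached at 43% of the stretch of the path in which the bonds change.

How far have the bond changes come there? Judged by how far the bond changes have come at the transition state, 30% on average (under 40% early, over 60% late), the transition state is early; the per cent of the stretch says where it lies on the way, which is another measure.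

How high is the barrier? In the calculation, the step has to clear a barrier that comes to 28.2 kcal/mol above the complex of the two partners, in electronic energy at B3LYP-D3(BJ)/def2-SVP in the gas phase. Beside it stands a barrier that comes to 29.2 kcal/mol above the complex of the two partners, in electronic energy at ωB97M-V/def2-TZVP//B3LYP-D3(BJ)/def2-SVP in the gas phase.

Take the same two pairs once more, N2 with C7 and N8 with N6. Once 49% of the stretch of the path in which the bonds change lies behind, the electronic energy at B3LYP-D3(BJ)/def2-SVP in the gas phase has come to 27.7 kcal/mol above the complex of the two partners; N2-C7 measures 1.83 Å (bond order 0.51), N8-N6 measures 2.05 Å (0.43). From the point at 49% of that stretch the energy has 46.1 kcal/mol yet to fall to the minimum at the product end of the path. The calculation gives the step a -18.4 kcal/mol reaction energy between the minima at the two ends of the path, in electronic energy at B3LYP-D3(BJ)/def2-SVP in the gas phase.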